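`C1C[N+:8]([O-:9])=[CH:6]C1.CC(C)[C:1]#[C:2]C`

Which computed quantity changes along with the barrier when the group on C1 of an alkyne is varied in its cycloaddition to a cyclic nitrone?

The answer starts from the drawn reaction, here for the isopropyl member: `C1C[N+:8]([O-:9])=[CH:6]C1.CC(C)[C:1]#[C:2]C>>CC(C)[C:1]1=[C:2](C)[C@H:6]2CCC[N:8]2[O:9]1`. The reactant `[O-:9][N+:8]1=[CH:6]CCC1` is a ring of five atoms that contains N8 and C6, joined by a double bond. N8 carries a formal positive charge, and O9, outside the ring, carries a formal negative charge. The alkyne `C[C:2]#[C:1]C(C)C` has a triple bond between C1 and C2. Two bonds form, C6-C2 and O9-C1, and no bond breaks. C6-N8 drops to a single bond, and the triple bond between C1 and C2 is reduced to a double bond. In the product `C[C:2]1=[C:1](C(C)C)[O:9][N:8]2CCC[C@H:6]12` the formal charges on N8 and O9 are gone, and two rings of five atoms share C6 and N8. At the transition state of every member, the reacting atoms C6, N8, O9, C1 and C2 form a ring of five atoms.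

What differs sits on C1, the alkyne carbon that bonds to O9. C2, the carbon that bonds to C6, carries a methyl group in every member, and the cyclic reactant is the same throughout. In each product the varied group therefore stands on the ring carbon next to the ring oxygen, directly on a reacting atom.

The isopropyl member has a branched group, joined to C1 through a carbon that bears two methyl groups. The propyl member, `C[C:2]#[C:1]CCC`, has an unbranched chain of three carbons. The (methoxycarbonyl)methyl member, `C[C:2]#[C:1]CC(=O)OC`, has a methylene group on C1, with the ester group on the next carbon. The 3-pyridyl member, `C[C:2]#[C:1]c1cccnc1`, has a ring of six atoms joined directly to C1 through a ring carbon, with the ring nitrogen two bonds from that carbon.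

As drawn, the members fall into groups in two ways. Three of them reach C1 through a saturated carbon, and the 3-pyridyl member reaches it through an unsaturated ring carbon. A second division cuts across the first: the isopropyl and propyl groups hold carbon and hydrogen alone, while the (methoxycarbonyl)methyl and 3-pyridyl groups also hold oxygen or nitrogen.

Two questions now stand open: how high each barrier is, and which quantity changes from member to member along with it. Unless the sentence names something else, read every energy as electronic energy at ωB97M-V/def2-TZVP on geometries from B3LYP-D3(BJ)/def2-SVP in the gas phase and every barrier as measured from the separated molecules. For these four cycloadditions, in rising order of the barrier in electronic energy above the separated molecules at ωB97M-V/def2-TZVP//B3LYP-D3(BJ)/def2-SVP in the gas phase: the (methoxycarbonyl)methyl member, 12.0 kcal/mol; the 3-pyridyl member, 13.7 kcal/mol, and the isopropyl member, 13.8 kcal/mol, about the same; the propyl member, 15.3 kcal/mol. Between them the calculation spans a range of 3.3 kcal/mol between the lowest and the highest value of the barrier in electronic energy above the separated molecules at ωB97M-V/def2-TZVP//B3LYP-D3(BJ)/def2-SVP in the gas phase in the series.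

Does the reaction energy change along with the barrier? For the same four reactions, in rising order of the reaction energy in electronic energy between the separate, relaxed molecules of the two sides at ωB97M-V/def2-TZVP//B3LYP-D3(BJ)/def2-SVP in the gas phase: the (methoxycarbonyl)methyl member, -51.2 kcal/mol; the isopropyl member, -49.3 kcal/mol, and the propyl member, -48.8 kcal/mol, about the same; the 3-pyridyl member, -47.6 kcal/mol.

Where do the saddle points stand on the path, and how far have the two new bonds come? Charges are IAO charges and bond orders are Wiberg bond orders in the IAO basis, at B3LYP-D3(BJ)/def2-SVP. The transition state is early in all four members. The optimised structures have C6-C2 at 2.18 Å and O9-C1 at 2.11 Å at the transition state of the propyl member and C6-C2 at 2.19 Å and O9-C1 at 2.13 Å at the transition state of the 3-pyridyl member. The remaining two have C6-C2 at 2.18 Å and O9-C1 at 2.08 Å at the transition state of the (methoxycarbonyl)methyl member and C6-C2 at 2.21 Å and O9-C1 at 2.11 Å at the transition state of the isopropyl member. C6-C2 and O9-C1 are about equally far along at the transition state of the (methoxycarbonyl)methyl member, and at the transition state of the isopropyl member, C6-C2 and O9-C1 are about equally far along.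

What charges do the reacting atoms carry at the saddle point? At the oxygen of the growing ring, the calculation places O9 with a charge of -0.44 e at the transition state of the (methoxycarbonyl)methyl member and O9 with a charge of -0.43 e at the transition state of the 3-pyridyl member. At the carbon that bears the varied group, it places C1 with a charge of 0.01 e at the transition state of the isopropyl member and C1 with a charge of -0.01 e at the transition state of the 3-pyridyl member.

The atom left to ask about is C2, which carries the methyl group in all four members. At this atom, in rising order of the charge on C2 at the transition state: the isopropyl member, -0.13 e, and the propyl member, -0.13 e, about the same; the (methoxycarbonyl)methyl member, -0.10 e, and the 3-pyridyl member, -0.10 e, about the same.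

Does the charge on C2 at the transition state go along with the barrier here?

Among the four members, in every pair that differs in both, the lower barrier in electronic energy above the separated molecules at ωB97M-V/def2-TZVP//B3LYP-D3(BJ)/def2-SVP in the gas phase goes with the less negative charge on C2 at the transition state; in two further pairs the barrier differs though that charge does not.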